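`O=[N+]([O-])/[CH:4]=[CH:7]/[CH:8]=[CH2:3].O=C(C(F)(F)F)[CH:2]=[CH2:1]`

A nitro group sits on C4 and a trifluoroacetyl group sits on C2, both at reacting atoms of this step: `O=[N+]([O-])/[CH:4]=[CH:7]/[CH:8]=[CH2:3].O=C(C(F)(F)F)[CH:2]=[CH2:1]>>O=C(C(F)(F)F)[C@@H:2]1[C@@H:4]([N+](=O)[O-])[CH:7]=[CH:8][CH2:3][CH2:1]1`. As drawn, from left to right, this step is a Diels-Alder reaction.

Note to self, left side to begin with. The molecule with the nitro group, `[CH2:3]=[CH:8]/[CH:7]=[CH:4]/[N+](=O)[O-]`, is an open chain of four carbons in the sequence C4, C7, C8, C3, with double bonds at C7-C4 and C3-C8; the one at C7-C4 is drawn trans. Its two chain ends are C4, the nitro carbon, and C3, a bare methylene end. The other molecule, `[CH2:1]=[CH:2]C(=O)C(F)(F)F`, is a ketone with a trifluoromethyl group on the carbonyl carbon, and its carbon-carbon double bond C1-C2 ends in the methylene carbon C1.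

On the right stands one molecule, `O=C([C@H:2]1[CH2:1][CH2:3][CH:8]=[CH:7][C@@H:4]1[N+](=O)[O-])C(F)(F)F`, a ring of six carbons. Two bonds form. C3-C1 is a new bond between the two methylene ends. C4-C2 is a new bond between the carbon with the nitro group and the carbon with the trifluoroacetyl group. No bond breaks outright: C7-C4, C3-C8 and C1-C2 each drop to a single bond, and C8-C7 rises to a double bond, the one carbon-carbon double bond of the ring. C2 and C4, alkene carbons on the left, are stereocentres on the right, each with its configuration drawn in the product. C1 and C3 are ring methylene carbons there.

The two reaction energies told here are taken between the separate, relaxed molecules of the two sides, as the product side's energy less the reactant side's; energies, geometries and harmonic frequencies alike come from B3LYP-D3(BJ)/def2-SVP, gas phase; the class is one in which two molecules become one; 298.15 K, every species an ideal gas at 1 atm. The electronic reaction energy of this step, -46.6 kcal/mol, becomes -27.0 kcal/mol in free energy: the correction amounts to +19.6 kcal/mol. +15.7 kcal/mol is the entropy term by itself: two freely moving molecules have become one, which trades translation and rotation for vibration; the remaining +3.9 kcal/mol of the correction comes from zero-point energy and thermal enthalpy. Over all 22,021 computed steps in which two molecules become one, whatever their class, none larger than 28 non-hydrogen atoms, the middle one of the corrections is +18.1 kcal/mol; four in five stay between +16.1 kcal/mol and +19.7 kcal/mol; where no class is known, add 18.1 kcal/mol to the electronic reaction energy and keep a margin of 2.0 kcal/mol. The margin is too narrow for some kinds of joining, though, whose correction is only about 15 kcal/mol. +18.9 kcal/mol is the median correction of 4,078 counted steps of this one class; four in five of them lie from +17.3 kcal/mol to +19.7 kcal/mol; this step's own correction lies inside that range. With the class known, add 18.9 kcal/mol to a further step's electronic reaction energy to get the one in free energy, with a margin of 1.6 kcal/mol, as far as that range reaches from the median; the margins told here describe the correction's spread, not the reaction energy's accuracy. On this step the coarser rule gives -28.5 kcal/mol against -27.0 kcal/mol computed: 1.5 kcal/mol apart, inside the coarser rule's margin of 2.0 kcal/mol. The class's rule yields -46.6 kcal/mol plus 18.9 kcal/mol, that is -27.7 kcal/mol, and leaves 0.7 kcal/mol to the computed -27.0 kcal/mol: inside the class's margin of 1.6 kcal/mol; the nearer estimate is the class's.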